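`C[S@@:1](=[O:2])[CH2:8][CH2:7]C#N`

Let us draw the ring on the board: S1, O2, H7, C7 and C8, five atoms, and every bond that changes lies in it. The molecule is `C[S@@](=O)CCC#N`, with labels `C[S@@:1](=[O:2])[CH2:8][CH2:7]C#N`. O2 hangs on S1, S1 is joined to C8, C8 to C7, and C7 carries H7 and the cyano group. In a single step H7-O2 forms and H7-C7 breaks. C8-S1 breaks, S1-O2 drops to a single bond, and C7-C8 rises to a double bond. What leaves the ring is `CSO` and `C=CC#N`.

How high is the saddle point of this step? And what do we mean when we say "the barrier"? We need a convention here: what follows is electronic energy at M06-2X/def2-TZVP on geometries from B3LYP-D3(BJ)/def2-SVP in the gas phase wherever nothing else is named, with each barrier counted from the reactant at its lowest located minimum. At this level we get a barrier of 26.4 kcal/mol.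

That is the bare electronic energy, the nuclei held still. Even in its ground state each vibration keeps some energy, the zero-point energy. For our step the calculation says that going from electronic energy to electronic energy with zero-point energy lowers the barrier by 3.5 kcal/mol. Enthalpy adds the thermal energy of translation, rotation and vibration. Here going from electronic energy to enthalpy lowers the barrier by 3.7 kcal/mol. Free energy takes the entropy in as well, with every vibration treated as a harmonic oscillator. This level gives a barrier of 23.2 kcal/mol in free energy (harmonic, 1 atm) above the reactant at its lowest located minimum at M06-2X/def2-TZVP//B3LYP-D3(BJ)/def2-SVP in the gas phase. Soft vibrations can be handled after Grimme: the entropy of each vibration is a blend of a harmonic oscillator's and a free rotor's, and the softer the vibration, the more of the rotor goes into it. With that treatment we find a barrier of 23.1 kcal/mol in free energy (low modes after Grimme, 1 atm) above the reactant at its lowest located minimum at M06-2X/def2-TZVP//B3LYP-D3(BJ)/def2-SVP in the gas phase. The standard state is the concentration or pressure to which the free energy refers. Changing it, we obtain a barrier of 23.1 kcal/mol in free energy (low modes after Grimme, 1 M) above the reactant at its lowest located minimum at M06-2X/def2-TZVP//B3LYP-D3(BJ)/def2-SVP in the gas phase.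

Second choice: from where do we count? Walking back along the path from the saddle point we reach a minimum, and from it the calculation gives a barrier of 26.4 kcal/mol in electronic energy above the minimum at the reactant end of the path at M06-2X/def2-TZVP//B3LYP-D3(BJ)/def2-SVP in the gas phase.

Third choice: the level of theory, on one and the same geometry. Side by side, the same saddle point gives a barrier in electronic energy above the reactant at its lowest located minimum of 18.6 kcal/mol at B3LYP-D3(BJ)/def2-SVP, 25.1 kcal/mol at B3LYP-D3(BJ)/def2-TZVP, 21.9 kcal/mol at ωB97X-D/def2-SVP and 26.4 kcal/mol at M06-2X/def2-TZVP. Against the level of the geometry itself, going from B3LYP-D3(BJ)/def2-SVP to B3LYP-D3(BJ)/def2-TZVP//B3LYP-D3(BJ)/def2-SVP raises the barrier by 6.5 kcal/mol, and going from B3LYP-D3(BJ)/def2-SVP to ωB97X-D/def2-SVP//B3LYP-D3(BJ)/def2-SVP raises the barrier by 3.3 kcal/mol.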